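`COC(=O)[N-:8]/[N+:9](C)=[N:2]/C.CC(=O)O[CH:3]=[CH2:1]`

Two bonds have to form, N2-C1 and N8-C3, in the step `COC(=O)[N-:8]/[N+:9](C)=[N:2]/C.CC(=O)O[CH:3]=[CH2:1]>>COC(=O)[N:8]1[N:9](C)[N:2](C)[CH2:1][C@@H:3]1OC(C)=O`. The step drawn here, read from left to right, is a 1,3-dipolar cycloaddition of an azimine to an alkene. The dipole is a chain of three nitrogen atoms. N8, at one end, carries the formal negative charge and a methoxycarbonyl group. N9, in the middle, carries the formal positive charge and a methyl group. N2, at the other end, also carries a methyl group and is joined to N9 by a double bond as drawn. The alkene has two different ends: C1 is a methylene end with two hydrogens, and C3 carries one hydrogen and an acetoxy group, attached through the oxygen atom of the ester. The drawing pairs the ends accordingly, N2 with the methylene end C1 and N8 with the acetoxy-bearing C3. N2-N9 drops to a single bond, and C1-C3 drops to a single bond. New in the product is a neutral five-membered ring of three adjacent nitrogen atoms and two carbon atoms, with the formal charges of N8 and N9 gone. N2 now bears C1 as its third bonded partner, N8 bears C3, and C3 has become a stereocentre. The two barriers told here count from the separated molecules; in this class two molecules meet at the saddle point; all at B3LYP-D3(BJ)/def2-SVP in the gas phase, the geometries and harmonic frequencies too. This step's numbers are for its endo transition state. Vibrations keep half a quantum each even at absolute zero: the zero-point energy; its change on the way to the saddle point goes into the barrier. A correction of +1.9 kcal/mol leads from this step's barrier of 5.6 kcal/mol in electronic energy to 7.5 kcal/mol with zero-point energy. 198 steps counted for the class: a median correction of +1.6 kcal/mol, four in five between +1.2 kcal/mol and +2.0 kcal/mol; this step's correction lies inside that range. The rule to carry over: electronic barrier plus 1.6 kcal/mol gives the barrier with zero-point energy, within 0.4 kcal/mol for at least four in five counted steps. For this step the sum is 7.2 kcal/mol, the computed barrier 7.5 kcal/mol: a gap of 0.3 kcal/mol, inside the margin. With the geometries unchanged, a better level, ωB97M-V/def2-TZVP, gives this step an electronic barrier of 14.7 kcal/mol.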